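`C=C/[CH:6]=[CH:7]\[CH:2]=[C:4](\C(F)(F)F)[CH2:3]C(F)(F)F`

What barrier, what lengths for the two changing bonds to H3 and what kind of transition state belong to the step `C=C/[CH:6]=[CH:7]\[CH:2]=[C:4](\C(F)(F)F)[CH2:3]C(F)(F)F>>C=C[CH2:6]/[CH:7]=[CH:2]\[C:4](C(F)(F)F)=[CH:3]\C(F)(F)F`?

The forecaster pictured a cyclic transition state closed by H3 and the carbons C3, C4, C2, C7 and C6. The step drawn here, read from left to right, is a [1,5]-sigmatropic hydrogen shift. In the reactant a vinyl group stands on C6, C6 is double-bonded to C7, and C2 is double-bonded to C4. C3 carries H3 beside a trifluoromethyl group, and C4 bears a second trifluoromethyl group. As drawn, H3-C3 breaks and H3-C6 forms, C4-C2 and C7-C6 drop to single bonds, and C3-C4 and C2-C7 rise to double bonds.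

The forecaster reasoned that C6 would become saturated and that the vinyl group would be cut off from the new diene. Some conjugation should be lost that way. The forecaster argued that a trifluoromethyl group would sit more comfortably on a saturated carbon than on a trigonal one, and that the product would put two such groups on alkene carbons. Both effects should raise the barrier a little over that of an unsubstituted shift. The forecaster expected the two partial bonds to H3 to be close in length. H3-C3 should be a touch longer than H3-C6 because the product side would lie uphill. The transition state should still be central.

Energies come next, and barriers are counted from the reactant at its lowest located minimum; unless something else is named they are given in electronic energy, in the gas phase, at ωB97X-D/def2-SVP//B3LYP-D3(BJ)/def2-SVP. Between the two sides the calculation has a reaction energy of 14.8 kcal/mol in electronic energy between the separate, relaxed molecules of the two sides at ωB97X-D/def2-SVP//B3LYP-D3(BJ)/def2-SVP in the gas phase. The height of the saddle point is the next question. Keeping the structures of the saddle point and of the minima on both sides as B3LYP-D3(BJ)/def2-SVP gave them, the barrier in electronic energy above the reactant at its lowest located minimum in the gas phase is 45.3 kcal/mol at B3LYP-D3(BJ)/def2-SVP, 47.7 kcal/mol at M06-2X/6-311+G(d,p), 43.2 kcal/mol at PBE0-D3(BJ)/def2-SVP, 47.7 kcal/mol at ωB97X-D/def2-TZVP and 45.9 kcal/mol at ωB97X-D/def2-SVP. The blind forecast of 40.0 kcal/mol for the barrier in electronic energy above the reactant at its lowest located minimum at ωB97X-D/def2-SVP//B3LYP-D3(BJ)/def2-SVP in the gas phase came out 5.9 kcal/mol too low.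

Next comes the geometry of the transfer, from the C3 side. The hydrogen starts out with an H3-C3 distance of 1.10 Å at the reactant end of the path. The saddle point of the calculation has an H3-C3 distance of 1.43 Å at the transition state. The forecast of 1.43 Å for H3-C3 came out exactly right, which counts as a hit. On the receiving side, the hydrogen ends up with an H3-C6 distance of 1.10 Å at the product end of the path. The optimised saddle point has an H3-C6 distance of 1.43 Å at the transition state. The forecast of 1.40 Å for H3-C6 came out 0.03 Å too short, which counts as a hit.

How far have the bonds come at that point? Charges are IAO charges and bond orders are Wiberg bond orders in the IAO basis, at B3LYP-D3(BJ)/def2-SVP. The hydrogen is held by an H3-C3 bond order of 0.45 at the transition state and an H3-C6 bond order of 0.44. In the carbon frame the same structure shows a C3-C4 bond order of 1.36 beside a C4-C2 bond order of 1.36. The other pair of carbon bonds shows a C2-C7 bond order of 1.53 beside a C7-C6 bond order of 1.29. H3-C3 has covered 52% of the way to its product bond order, and H3-C6 has covered 48% of the way to its product bond order. The two forming and breaking bonds have made 50% of their change in bond order on average. Along the path H3-C3 and H3-C6 change together, with a synchronicity of 0.96 at the transition state. The path has a single stage. On the look of the transition state, the blind forecast that the transition state would be central holds: the transition state is central.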